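`C[CH:4]=[N+:2]=[N-:1].C[C:3](C)=[N:5]CC#N`

Which bonds have to be made and broken between C4, C3, N1 and N5 in `C[CH:4]=[N+:2]=[N-:1].C[C:3](C)=[N:5]CC#N>>C[C@@H:4]1[N:2]=[N:1][N:5](CC#N)[C:3]1(C)C`? The step drawn here, read from left to right, is a 1,3-dipolar cycloaddition of a diazo compound to an imine. Two bonds form, C4-C3 and N1-N5. C4-N2 drops to a single bond, and C3-N5 drops to a single bond. No bond breaks as drawn.

What is the first molecule? `C[CH:4]=[N+:2]=[N-:1]` is the diazo compound, a chain of three atoms: C4, N2 and N1. C4 carries a methyl group and a hydrogen. N2 bears the formal positive charge, and N1, at the end of the chain, bears the formal negative charge. A double bond joins C4 to N2, and another joins N2 to N1.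

What is the second molecule? `C[C:3](C)=[N:5]CC#N` is the imine, with a double bond between C3 and N5. C3 carries two methyl groups and no hydrogen. N5 carries a methylene group, and that methylene group bears the cyano group. The cyano group holds no labelled atom.

Which end of the chain goes to which end of the imine? The carbon end of the diazo chain, C4, bonds to the imine carbon, C3. The terminal nitrogen, N1, bonds to the imine nitrogen, N5.

What is new in the product? `C[C@@H:4]1[N:2]=[N:1][N:5](CC#N)[C:3]1(C)C` has a ring of five atoms with three nitrogens in a row, N2, N1 and N5, and a double bond joins N2 and N1. The formal charges are gone, and C4 is a stereocentre as drawn.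

Geometries from B3LYP-D3(BJ)/def2-SVP; on them electronic energies in the gas phase, barriers from the separated molecules.

22.2 kcal/mol at B3LYP/def2-SVP, 12.2 kcal/mol at B3LYP-D3(BJ)/def2-SVP: this step's barrier moves by -10.0 kcal/mol between the two.

The class's own record, 46 steps computed alike: a median move of -8.5 kcal/mol, eight of ten from -10.2 kcal/mol to -6.5 kcal/mol: this step lies inside that span.

The barrier at B3LYP/def2-SVP with the class's median added came within 2.0 kcal/mol of the barrier at B3LYP-D3(BJ)/def2-SVP in eight of ten or more of these steps: allow for as much on a next step of the class.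

This step's own sum, 13.7 kcal/mol, misses its barrier at B3LYP-D3(BJ)/def2-SVP by 1.5 kcal/mol: within the allowance; with nothing added the two barriers lie 10.0 kcal/mol apart; this step is itself among the 46 steps counted.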